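We write the step on the board: `COC(=O)[N-:8]/[N+:4](C)=[N:5]/C.CS[C:9]#[C:6]C>>COC(=O)[N:8]1[N:4](C)[N:5](C)[C:9](SC)=[C:6]1C`. In the three-nitrogen unit, N8 carries the ester group and the formal negative charge, N4 carries a methyl group and the formal positive charge, and N5 carries a methyl group. On the alkyne, C9 bears the methylthio group and C6 bears a methyl group. The new bonds are N5-C9 and N8-C6, and the product holds a ring of five atoms, three nitrogens and two carbons.

As drawn, from left to right, this step is a 1,3-dipolar cycloaddition of an azimine to an alkyne.

The forecaster reasoned that new single bonds to carbon were worth more than the pi bonds consumed. It expected a strongly downhill step. The neighbouring nitrogen-nitrogen single bonds of the ring should temper that gain through lone-pair repulsion. The ester on N8 was thought to stabilise the starting dipole somewhat. For the climb, the forecaster argued that the weakly bound pi system of the dipole should make it reactive. The alkyne would still have to bend, and the dipole would have to lose planarity.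

Before we write any energy, we fix our convention: barriers are counted from the separated molecules; unless something else is named they are given in electronic energy, in the gas phase, at ωB97M-V/def2-TZVP//B3LYP-D3(BJ)/def2-SVP. The calculation gives us a barrier of 15.0 kcal/mol in electronic energy above the separated molecules at ωB97M-V/def2-TZVP//B3LYP-D3(BJ)/def2-SVP in the gas phase. The blind forecast of 16.0 kcal/mol for the barrier in electronic energy above the separated molecules at ωB97M-V/def2-TZVP//B3LYP-D3(BJ)/def2-SVP in the gas phase came out 1.0 kcal/mol too high, which counts as a hit.

Now we walk through the kinds of energy. With zero-point energy we reach a barrier of 16.2 kcal/mol in electronic energy with zero-point energy above the separated molecules at ωB97M-V/def2-TZVP//B3LYP-D3(BJ)/def2-SVP in the gas phase. Enthalpy comes next, with a barrier of 15.6 kcal/mol in enthalpy above the separated molecules at ωB97M-V/def2-TZVP//B3LYP-D3(BJ)/def2-SVP in the gas phase. Then we write a barrier of 30.3 kcal/mol in free energy (harmonic, 1 atm) above the separated molecules at ωB97M-V/def2-TZVP//B3LYP-D3(BJ)/def2-SVP in the gas phase. The change of standard state gives a barrier of 28.4 kcal/mol in free energy (harmonic, 1 M) above the separated molecules at ωB97M-V/def2-TZVP//B3LYP-D3(BJ)/def2-SVP in the gas phase.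

The treatment after Grimme places each vibration's entropy between that of a harmonic oscillator and that of a free rotor, nearer the rotor the softer the vibration, while zero-point energy and enthalpy stay harmonic. Treating the soft vibrations this way, we get a barrier of 30.5 kcal/mol in free energy (low modes after Grimme, 1 atm) above the separated molecules at ωB97M-V/def2-TZVP//B3LYP-D3(BJ)/def2-SVP in the gas phase. The standard state changes once again, giving a barrier of 28.6 kcal/mol in free energy (low modes after Grimme, 1 M) above the separated molecules at ωB97M-V/def2-TZVP//B3LYP-D3(BJ)/def2-SVP in the gas phase.

Next we keep the geometries and change the method. Keeping the structures of the saddle point and of the minima on both sides as B3LYP-D3(BJ)/def2-SVP gave them, the barrier in electronic energy above the separated molecules in the gas phase is 7.5 kcal/mol at B3LYP-D3(BJ)/def2-SVP, 7.6 kcal/mol at B3LYP-D3(BJ)/6-31G(d), 16.2 kcal/mol at M06-2X/def2-TZVP, 12.6 kcal/mol at PBE0-D3(BJ)/def2-TZVP and 15.0 kcal/mol at ωB97M-V/def2-TZVP. We hold three of these against the geometry's own level. Set against B3LYP-D3(BJ)/def2-SVP, B3LYP-D3(BJ)/6-31G(d)//B3LYP-D3(BJ)/def2-SVP moves the barrier, counted from the separated molecules, by 0.1 kcal/mol, which counts as about the same, both in electronic energy in the gas phase. Next, set against B3LYP-D3(BJ)/def2-SVP, M06-2X/def2-TZVP//B3LYP-D3(BJ)/def2-SVP raises the barrier, counted from the separated molecules, by 8.6 kcal/mol, both in electronic energy in the gas phase. And set against B3LYP-D3(BJ)/def2-SVP, PBE0-D3(BJ)/def2-TZVP//B3LYP-D3(BJ)/def2-SVP raises the barrier, counted from the separated molecules, by 5.1 kcal/mol, both in electronic energy in the gas phase.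

One last set of shifts goes on the board. Going from the gas phase to a conductor-like polarizable continuum model of toluene at B3LYP-D3(BJ)/def2-SVP, in electronic energy, raises the barrier, counted from the separated molecules, by 3.5 kcal/mol. Likewise, going from the gas phase to the SMD (solvation model based on density) continuum model of toluene at B3LYP-D3(BJ)/def2-SVP, in electronic energy, raises the barrier, counted from the separated molecules, by 2.5 kcal/mol. Going from the gas phase to a conductor-like polarizable continuum model of acetonitrile at B3LYP-D3(BJ)/def2-SVP, in electronic energy, raises the barrier, counted from the separated molecules, by 6.3 kcal/mol. Likewise, going from the gas phase to the SMD (solvation model based on density) continuum model of acetonitrile at B3LYP-D3(BJ)/def2-SVP, in electronic energy, raises the barrier, counted from the separated molecules, by 5.8 kcal/mol.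

Where does the step lead? We note a -43.6 kcal/mol reaction energy in electronic energy between the minima at the two ends of the path at B3LYP-D3(BJ)/def2-SVP in the gas phase. The calculation finds a -46.1 kcal/mol reaction energy in electronic energy between the minima at the two ends of the path at ωB97M-V/def2-TZVP//B3LYP-D3(BJ)/def2-SVP in the gas phase. The board also carries a -66.0 kcal/mol reaction energy in electronic energy between the separate, relaxed molecules of the two sides at ωB97M-V/def2-TZVP//B3LYP-D3(BJ)/def2-SVP in the gas phase. On the reaction energy, the blind forecast of -48.0 kcal/mol for the reaction energy in electronic energy between the separate, relaxed molecules of the two sides at ωB97M-V/def2-TZVP//B3LYP-D3(BJ)/def2-SVP in the gas phase came out 18.0 kcal/mol too high.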